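`CO[C@H:6]1[CH:5]=[C:3](C(=O)N(C)C)[C:4]1=O>>CO/[CH:6]=[CH:5]/[C:3](C(=O)N(C)C)=[C:4]=O`

`CO[C@H:6]1[CH:5]=[C:3](c2ncco2)[C:4]1=O>>CO/[CH:6]=[CH:5]/[C:3](c1ncco1)=[C:4]=O`

The pair shown is made of two reactions of a single class: from left to right as drawn, an electrocyclic ring opening of a cyclobutenone to a vinylketene each time.

The single change between the two structures is the group on C3: a dimethylcarbamoyl group in the dimethylcarbamoyl member, an oxazol-2-yl ring in the oxazol-2-yl member. On the left-hand side of each reaction stands a four-membered carbon ring made of C3, C4, C5 and C6. C4 is the ketone carbon, C6 is a stereocentre carrying the methoxy group, and C3 and C5 share the ring double bond. On the right-hand side the ring is gone: an open chain runs from the methoxy group through C6, C5 and C3 to C4, and C3, C4 and the oxygen on C4 make up the ketene unit. For both members, C4-C6 breaks and C3-C5 drops to a single bond. C5-C6 rises to a double bond, drawn trans, and C4-C3 rises to a double bond. The changed group sits directly on C3 on each side, and C3 is itself an atom whose bonds change. It is bound there through its carbonyl carbon in the dimethylcarbamoyl member, and through the ring carbon between nitrogen and oxygen in the oxazol-2-yl member.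

The four reaction energies are electronic energies, computed for the gas phase; right-hand side less left-hand side, taken between the reactant and the product, each at its lowest located minimum: that is either member's reaction energy; the same structures, those optimised at B3LYP-D3(BJ)/def2-SVP, are used at both levels; two reaction energies within 1.0 kcal/mol of each other are too close to call; otherwise the more negative one is named as the lower.

Taken at B3LYP-D3(BJ)/def2-SVP, the reaction energy is -8.3 kcal/mol in the dimethylcarbamoyl member's case and -8.4 kcal/mol in the oxazol-2-yl member's: too close to call, the difference being 0.1 kcal/mol.

The dimethylcarbamoyl member has a reaction energy of -10.2 kcal/mol at B3LYP-D3(BJ)/def2-TZVP, the oxazol-2-yl member one of -9.1 kcal/mol; the difference comes to 1.1 kcal/mol, and the lower value belongs to the dimethylcarbamoyl member.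

The oxazol-2-yl member's reaction energy less the dimethylcarbamoyl member's equals the energy of an exchange on paper, in which the oxazol-2-yl member's reaction runs forwards and the dimethylcarbamoyl member's backwards.

Between B3LYP-D3(BJ)/def2-SVP and B3LYP-D3(BJ)/def2-TZVP the shifts in reaction energy are -1.9 kcal/mol for the dimethylcarbamoyl member, -0.7 kcal/mol for the oxazol-2-yl member; the difference between the two changes by 1.2 kcal/mol, from -0.1 kcal/mol to +1.1 kcal/mol.

For this class the count runs over 350 pairs, which draw on 307 reactions: the median sizes are 1.9 kcal/mol for the shift of a reaction energy and 0.7 kcal/mol for the change of a difference; in eight pairs out of ten the change stays at 1.4 kcal/mol or less; for the 259 pairs that can be ranked at B3LYP-D3(BJ)/def2-SVP, the ranking at B3LYP-D3(BJ)/def2-TZVP is the same in 220, reversed in none and too close to call in 39; this pair was itself counted.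

Looking ahead to the next pair of this class, the difference at B3LYP-D3(BJ)/def2-SVP serves as the estimate at B3LYP-D3(BJ)/def2-TZVP, to within 1.4 kcal/mol eight times out of ten; in 220 of the 259 ranked pairs the lower member stays the same; the 0.7 kcal/mol of a difference compares with 1.9 kcal/mol for a reaction energy on its own: at least double; agreement between the two settings is counted; the accuracy of either level is a separate matter.

This pair: a change of 1.2 kcal/mol in the difference, within the 1.4 kcal/mol that covers eight pairs in ten; at B3LYP-D3(BJ)/def2-SVP no lower member can be named, while at B3LYP-D3(BJ)/def2-TZVP the dimethylcarbamoyl member lies lower.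

How often such an estimate holds was counted on some computed cases of the class; for further cases it may hold less often.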